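In `C1CC1[C@@H:7]([C:1]#[CH:6])[O:2][CH:3]=[CH2:4]>>C1CC1[CH:7]=[C:1]=[CH:6][CH2:4][CH:3]=[O:2]` the bond C4-C6 has to be made and the bond O2-C7 has to be broken. Read along the reactant, the reacting atoms run as a chain: C4 is the methylene end of a carbon-carbon double bond to C3, C3 is bonded to O2, O2 to C7 and C7 to C1, and C1 carries a triple bond to C6, the terminal alkyne carbon. The chain holds six atoms, and its two ends, C4 and C6, are the atoms that the new bond joins. C7 also carries a hydrogen and a ring of three carbons, and that ring stands outside the chain and is drawn unchanged in the product.

The valences then settle the remaining bonds. O2 gives up its bond to C7, so C3-O2 rises to a double bond and O2 becomes the oxygen of an aldehyde. C4-C3 drops to a single bond, and C4 keeps its two hydrogens as a methylene group between C3 and C6. At the other end of the chain, C7-C1 rises to a double bond and C1-C6 drops to a double bond, so C7, C1 and C6 make up an allene with C1 at its centre. No hydrogen changes its atom: C3, C6 and C7 each keep the one they carry. The reactant is drawn with a defined configuration at C7, and the product with none. All six bond changes belong to the same step, and at the saddle point the reacting atoms form a ring of six atoms: C4, C3, O2, C7, C1 and C6.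

Energies are electronic, at B3LYP-D3(BJ)/def2-SVP; the barrier is counted from the minimum at the reactant end of the path; each number in a solvent rests on single points at the gas-phase geometries and is set against the gas phase; 0.5 kcal/mol or less counts as about the same. The path through that saddle point has a barrier of 24.6 kcal/mol in the gas phase. Acetonitrile raises the barrier by 0.4 kcal/mol in the conductor-like model and raises it by 0.1 kcal/mol in SMD: both count as about the same as in the gas phase. Toluene raises the barrier by 0.2 kcal/mol in the conductor-like model and lowers it by 0.6 kcal/mol in SMD: the first counts as about the same as in the gas phase. Between the two solvents in the conductor-like model the barrier differs by 0.2 kcal/mol, which counts as about the same. Charges are IAO charges. The labelled atoms are C1, O2, C3, C4, C6 and C7 as drawn, and at them C4-C6 forms, O2-C7 breaks, C3-O2 and C7-C1 rise to double bonds, C4-C3 drops to a single bond and C1-C6 drops to a double bond. Signs aside, the labelled atoms bear about as much charge at the transition state as at the reactant end of the path. Take 100 steps computed alike whose labelled atoms bear about as much charge, signs aside, at the transition state: acetonitrile in the conductor-like model lowers the barrier in 48 of them, leaves it about the same in 35 and raises it in 17; this step is among the 35 with about the same barrier; in SMD acetonitrile leaves this step's barrier about the same.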